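`CCC[C:1]#[N+:4][N-:3]C.C[N:8]=[CH2:7]`

You have two new bonds to make in this step, C1-N8 and N3-C7, and the reaction as drawn is `CCC[C:1]#[N+:4][N-:3]C.C[N:8]=[CH2:7]>>CCC[C:1]1=[N:4][N:3](C)[CH2:7][N:8]1C`. On the left, C1 carries the propyl chain and is drawn with a triple bond to N4, which bears the positive charge. N4 is joined to N3, which bears the negative charge and a methyl group. In the other molecule, C7 is a methylene end, drawn double to N8, and N8 carries a methyl group. On the right, C1 is bonded to N8 and N3 to C7. N8-C7 drops to a single bond, and C1-N4 is drawn as a double bond. The product holds a ring of five atoms: C1, N4, N3, C7 and N8. The two methyl groups stay on N3 and N8, and the propyl chain stays on C1. The step drawn here, read from left to right, is a 1,3-dipolar cycloaddition of a nitrile imine to an imine.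

Three things are open for you: how high the barrier is, where the transition state stands, and how the two new bonds share out the work. Here is the footing for every number that comes. What follows is electronic energy at B3LYP-D3(BJ)/def2-SVP in the gas phase, with each barrier counted from the complex of the two partners, wherever nothing else is named. By bond order is meant the Wiberg bond order in the IAO basis, by charge the IAO charge.

Keep your eye on the atom pairs C1, N8 and N3, C7. 1% into the stretch of the path in which the bonds change, the electronic energy at B3LYP-D3(BJ)/def2-SVP in the gas phase stands at 4.3 kcal/mol above the complex of the two partners; C1-N8 is 2.56 Å long (bond order 0.05), N3-C7 is 2.66 Å long (0.07).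

How high is the saddle point? The calculation gives a 7.4 kcal/mol barrier at B3LYP-D3(BJ)/def2-SVP in the gas phase, in electronic energy, above the complex of the two partners. Beside it stands a 9.3 kcal/mol barrier at ωB97M-V/def2-TZVP//B3LYP-D3(BJ)/def2-SVP in the gas phase, in electronic energy, above the complex of the two partners. Where on the way does the transition state lie? The transition state lies at 24% of the stretch of the path in which the bonds change.

Now the two new bonds. Do C1-N8 and N3-C7 change together or one after the other? Along the path C1-N8 changes before N3-C7. Take C1-N8 on its own: C1-N8 has made half of its change by 37% of the stretch of the path in which the bonds change. Then N3-C7: N3-C7 has made half of its change by 60% of that stretch. The path runs in two stages through a single transition state, with no minimum between them.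

Now return to the atom pairs C1, N8 and N3, C7. 76% into the stretch of the path in which the bonds change, the electronic energy at B3LYP-D3(BJ)/def2-SVP in the gas phase stands at 23.5 kcal/mol below the complex of the two partners; C1-N8 is 1.45 Å long (bond order 0.99), N3-C7 is 1.87 Å long (0.71). The path goes on beyond the point at 76% of that stretch: the energy there is still 32.0 kcal/mol above the minimum at the product end of the path. For the whole step, the calculation finds a -55.5 kcal/mol reaction energy at B3LYP-D3(BJ)/def2-SVP in the gas phase, in electronic energy, between the minima at the two ends of the path.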